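`N#C[C:7]([CH:3]=[CH2:5])=[CH2:6].C=CC(=O)[CH:9]=[CH2:8]`

Six carbons make up the ring in which the bonds change at the saddle point: C5, C3, C7 and C6 from the diene `N#C[C:7]([CH:3]=[CH2:5])=[CH2:6]`, and C8 and C9 from one vinyl arm of the ketone `C=CC(=O)[CH:9]=[CH2:8]`. The diene carries its cyano group on C7 and reacts in the s-cis shape; the approach is endo. Read around the ring, C5-C9 forms and C6-C8 forms. C5-C3 drops to a single bond, and so do C7-C6 and C9-C8. C3-C7 rises to a double bond. What comes out is the cyclohexene `C=CC(=O)[C@@H:9]1[CH2:5][CH:3]=[C:7](C#N)[CH2:6][CH2:8]1`, with the cyano group on the ring alkene carbon C7 and the remaining enone side chain on C9. The second vinyl group of the ketone is untouched.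

For anyone planning to use this cycloaddition, the practical question is the height of the barrier. A quoted barrier always belongs to some level of theory. How far does the number for this one saddle point depend on which level is chosen? A word on conventions comes ahead of any energy: the level is B3LYP-D3(BJ)/def2-SVP in the gas phase and the energies are given in electronic energy, unless something else is named; a barrier is counted from the separated molecules. The saddle point and the minima on both sides were optimised at that level, and the other two levels are single points on those same structures.

The shifts come ahead of the barriers. For the plain variant with the other basis set, in electronic energy in the gas phase, the change from B3LYP-D3(BJ)/def2-SVP to B3LYP/6-31G(d)//B3LYP-D3(BJ)/def2-SVP raises the barrier, counted from the separated molecules, by 9.4 kcal/mol. For the remaining level, in electronic energy in the gas phase, the change from B3LYP-D3(BJ)/def2-SVP to ωB97X-D/def2-TZVP//B3LYP-D3(BJ)/def2-SVP raises the barrier, counted from the separated molecules, by 7.8 kcal/mol.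

Now the barriers themselves, in the same order. The geometry's own level yields a barrier of 6.8 kcal/mol in electronic energy above the separated molecules at B3LYP-D3(BJ)/def2-SVP in the gas phase. Next stands a barrier of 16.1 kcal/mol in electronic energy above the separated molecules at B3LYP/6-31G(d)//B3LYP-D3(BJ)/def2-SVP in the gas phase. The calculation then returns a barrier of 14.5 kcal/mol in electronic energy above the separated molecules at ωB97X-D/def2-TZVP//B3LYP-D3(BJ)/def2-SVP in the gas phase.

How much energy does ring formation release, and what does each level say about it? The optimisation level itself has a reaction energy of -48.6 kcal/mol in electronic energy between the separate, relaxed molecules of the two sides at B3LYP-D3(BJ)/def2-SVP in the gas phase. The first of the single points comes out with a reaction energy of -41.7 kcal/mol in electronic energy between the separate, relaxed molecules of the two sides at B3LYP/6-31G(d)//B3LYP-D3(BJ)/def2-SVP in the gas phase. The other single point assigns this cycloaddition a reaction energy of -49.8 kcal/mol in electronic energy between the separate, relaxed molecules of the two sides at ωB97X-D/def2-TZVP//B3LYP-D3(BJ)/def2-SVP in the gas phase.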